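Note to self, so I can redo this from the drawing alone. Start at the reactant end of the path, where no bond has started to change yet. The molecule there is a cyclobutene with one fluorine on the ring, and with labels on the reacting atoms the step reads `F[C:9]1=[CH:7][CH2:4][CH2:5]1>>F[C:9]([CH:7]=[CH2:4])=[CH2:5]`. The step drawn here, read from left to right, is an electrocyclic ring opening of a cyclobutene.

Walk round the reactant ring. C9 carries the fluorine and has a double bond to C7. C7 carries one hydrogen and is bonded to C4. C4 and C5 are both methylene carbons, joined to each other by a single bond, and C5 is bonded back to C9. So the ring double bond is C7-C9, and C4-C5 is the ring bond opposite it.

Now the other end of the arrow. The product, `[CH2:4]=[CH:7][C:9](=[CH2:5])F`, is an open chain of four carbons in the order C4, C7, C9, C5. It is a diene, with a methylene carbon at each end of the chain, and it has the same atoms as the reactant. One molecule goes in and one comes out, so the two are isomers.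

Compare the two drawings bond by bond. C4-C5 breaks, and that is the one bond lost. C4-C7 rises to a double bond. C9-C5 rises to a double bond. C7-C9 drops to a single bond. Every bond of the reactant ring changes, and no bond appears between a new pair of atoms.

What do the reacting atoms carry? The fluorine is the one substituent, and it sits directly on C9, a reacting atom. In the reactant C9 is a carbon of the ring double bond. In the product it is an inner carbon of the chain, double-bonded to C5. C5 is one end of the breaking bond and is attached to the fluorine-bearing carbon. C4, the other end, is attached to C7, which bears just a hydrogen. So the two ends of C4-C5 have different neighbours as drawn. Both of them carry two hydrogens, and the rest of the molecule is hydrogen and carbon.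

Energies are electronic, at B3LYP-D3(BJ)/def2-SVP in the gas phase, counted from the minimum at the reactant end of the path; how far a bond has come means the share made of its change in Wiberg bond order between the path's two ends. This step's barrier is 35.9 kcal/mol and its reaction energy -7.8 kcal/mol. At the saddle point C4-C5 measures 2.17 Å (bond order 0.61). 42%: so far the breaking bond has come at the saddle point; over 210 steps of the class, computed alike, the median is 45%, and the middle eight tenths run from 41% to 49%: this step lies at the lower edge of that span, within a point of its end. These steps split at their median reaction energy, -9.5 kcal/mol: the more downhill half has its saddle points at a median of 46%, the other half at 43%: 3 points apart, the more downhill half the further along, but step by step no tie bears it out (a correlation of +0.08 between reaction energy and progress): in this class the two halves do not part clearly; this step is of the less downhill half. Its class beside two others computed alike, in the order of their median reaction energies; each gives that median and the median of how far the bonds have come at the saddle points: 120 steps of the kind a 1,3-dipolar cycloaddition of an azomethine imine to an alkene: -37.5 kcal/mol, 31%; 342 steps of the kind a [2+2] cycloaddition of a ketene with a carbonyl compound to a beta-lactone: -30.7 kcal/mol, 34%; this step's own class, 210 steps: -9.5 kcal/mol, 45%. On a next step of this step's class allow for 4 points to either side of the class's median: eight of ten or more of its steps lie within that.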